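Which bonds change in `Br[C:2]#[N+:1][O-:8].O=C1C=C(Cl)C(=O)[CH:7]=[CH:5]1>>O=C1C=C(Cl)C(=O)[C@H:7]2[C:2](Br)=[N:1][O:8][C@@H:5]12`, and how high is the barrier of this step?

The ring of reacting atoms at the saddle point has five members: C2, N1, O8, C5 and C7. Three of them belong to the nitrile oxide `Br[C:2]#[N+:1][O-:8]`. In this chain bromine stands on C2, C2 is triply bonded to N1, and N1 is bonded to O8; as drawn, N1 bears a positive formal charge and O8 a negative one. The two ends of the chain, C2 and O8, are the atoms that gain new bonds. The other two atoms, C5 and C7, belong to the chloroquinone `O=C1C=C(Cl)C(=O)[CH:7]=[CH:5]1`. This molecule is a six-membered ring of carbons with two carbonyl groups, and two ring carbons lie between them on each side. One of those pairs is a double bond bearing chlorine; the other pair is C7 and C5, a double bond with one hydrogen on each carbon. C5 is bonded to one carbonyl carbon and C7 to the other, and the carbonyl carbon on C7 is also bonded to the carbon bearing chlorine.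

Reading the product `O=C1C=C(Cl)C(=O)[C@H:7]2[C:2](Br)=[N:1][O:8][C@@H:5]12` atom by atom gives the change. C2 is now bonded to C7, and O8 is now bonded to C5. These two new bonds close a five-membered ring of C2, N1, O8, C5 and C7, and that ring shares the C7-C5 bond with the six-membered ring. C2 keeps its bromine and has a double bond to N1. C7 and C5 are joined by a single bond, and each keeps its hydrogen. N1 and O8 stay bonded to each other, and both formal charges are gone from the drawing. The double bond bearing chlorine and both carbonyl groups stand unchanged in the product. What remains is the height of the barrier on the way to this product.

Energies are electronic, at B3LYP-D3(BJ)/def2-SVP; the barrier is counted from the complex of the two partners; each number in a solvent rests on single points at the gas-phase geometries and is set against the gas phase; 0.5 kcal/mol or less counts as about the same. The calculation gives this step a barrier of 11.0 kcal/mol in the gas phase. In the conductor-like model acetonitrile raises the barrier by 0.1 kcal/mol and toluene raises it by 0.1 kcal/mol: both count as about the same as in the gas phase. In SMD acetonitrile lowers the barrier by 0.2 kcal/mol and toluene raises it by 0.2 kcal/mol: both count as about the same as in the gas phase. Which of the two continuum models is used, the conductor-like one or SMD, moves the barrier by no more than 0.5 kcal/mol for either solvent. The charges are IAO charges. The labelled atoms are N1, C2 and O8 of the nitrile oxide and C5 and C7 of the quinone double bond; at them C2-C7 and O8-C5 form, C2-N1 drops to a double bond and C7-C5 drops to a single bond. At the transition state the labelled atoms bear 0.20 e less charge, signs aside, than at the reactant end of the path. In every 100 steps computed alike whose labelled atoms bear over 0.10 e less charge, signs aside, at the transition state, acetonitrile in the conductor-like model lowers the barrier in 30, raises it in 35 and leaves it about the same in 35: this step belongs to the 35 with about the same barrier; in SMD acetonitrile leaves this step's barrier about the same.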